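The ring of atoms in which the bonds change has six members at the saddle point, and the reaction as drawn names them: `Br[C:8]([CH:7]=[CH2:4])=[CH2:3].C[C:9]#[C:2]C#N>>C[C:9]1=[C:2](C#N)[CH2:3][C:8](Br)=[CH:7][CH2:4]1`.

As drawn, from left to right, this step is a Diels-Alder reaction with an alkyne as the dienophile.

Which atoms make up that ring? C3, C8, C7 and C4 come from `[CH2:4]=[CH:7][C:8](=[CH2:3])Br`, with the bromine on C8. C9 and C2 come from `C[C:9]#[C:2]C#N`, where C9 carries the methyl group and C2 the cyano group.

Which bonds change? Two bonds form, C4-C9 and C3-C2. C8-C3 drops to a single bond. C4-C7 drops to a single bond. C7-C8 rises to a double bond. C9-C2, a triple bond on the left, is a double bond in `CC1=C(C#N)CC(Br)=CC1`.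

Where do the structures for the energies come from? The saddle point and the minima on both sides were optimised at B3LYP-D3(BJ)/def2-SVP, and that one set of structures serves all four levels. Each other level is a single point on those geometries. How far does the barrier differ from level to level, and how high is it at each?

Unless the sentence names something else, read every energy as electronic energy at B3LYP-D3(BJ)/def2-SVP in the gas phase and every barrier as measured from the separated molecules.

What does the step to B3LYP/6-31G(d) do to the barrier? From B3LYP-D3(BJ)/def2-SVP to B3LYP/6-31G(d)//B3LYP-D3(BJ)/def2-SVP the barrier, counted from the separated molecules, rises by 6.9 kcal/mol; both barriers are in electronic energy in the gas phase.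

And the step to PBE0-D3(BJ)/def2-TZVP? From B3LYP-D3(BJ)/def2-SVP to PBE0-D3(BJ)/def2-TZVP//B3LYP-D3(BJ)/def2-SVP the barrier, counted from the separated molecules, moves by 0.0 kcal/mol: the two values count as about the same; both barriers are in electronic energy in the gas phase.

And the step to ωB97X-D/def2-TZVP? From B3LYP-D3(BJ)/def2-SVP to ωB97X-D/def2-TZVP//B3LYP-D3(BJ)/def2-SVP the barrier, counted from the separated molecules, rises by 6.0 kcal/mol; both barriers are in electronic energy in the gas phase.

What are the barriers themselves, in the same order? For the structures as optimised, the calculation gives an 18.2 kcal/mol barrier in electronic energy above the separated molecules at B3LYP-D3(BJ)/def2-SVP in the gas phase. Next comes a 25.1 kcal/mol barrier in electronic energy above the separated molecules at B3LYP/6-31G(d)//B3LYP-D3(BJ)/def2-SVP in the gas phase. Then stands an 18.2 kcal/mol barrier in electronic energy above the separated molecules at PBE0-D3(BJ)/def2-TZVP//B3LYP-D3(BJ)/def2-SVP in the gas phase. The list closes with a 24.2 kcal/mol barrier in electronic energy above the separated molecules at ωB97X-D/def2-TZVP//B3LYP-D3(BJ)/def2-SVP in the gas phase.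

What separates the two ends of the path, the two molecules on the left and `CC1=C(C#N)CC(Br)=CC1` on the right? The optimised minima have a reaction energy that comes to -64.0 kcal/mol in electronic energy between the separate, relaxed molecules of the two sides at B3LYP-D3(BJ)/def2-SVP in the gas phase. Next comes a reaction energy that comes to -57.4 kcal/mol in electronic energy between the separate, relaxed molecules of the two sides at B3LYP/6-31G(d)//B3LYP-D3(BJ)/def2-SVP in the gas phase. Then stands a reaction energy that comes to -69.3 kcal/mol in electronic energy between the separate, relaxed molecules of the two sides at PBE0-D3(BJ)/def2-TZVP//B3LYP-D3(BJ)/def2-SVP in the gas phase. The list closes with a reaction energy that comes to -65.1 kcal/mol in electronic energy between the separate, relaxed molecules of the two sides at ωB97X-D/def2-TZVP//B3LYP-D3(BJ)/def2-SVP in the gas phase.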